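What does the step `CCC/[C:8](=[CH:10]/[CH-:3][N+:1](C)=[CH2:9])[CH3:6]>>CCC[C:8](/[CH:10]=[CH:3]\[N:1](C)[CH3:9])=[CH2:6]` make and break, and what stands at its reacting atoms?

The hydrogen H6 sits on C6, the carbon of a methyl group attached to C8, and C8 also bears a propyl group. At the other end of the chain, C9 is a methylene carbon joined by a double bond to N1, which bears a methyl group and a formal plus charge. Next to N1 stands C3, a carbon with one hydrogen and a formal minus charge.

As drawn, from left to right, this step is a [1,6] shift of hydrogen from a methyl group, cis to the dipole on the far carbon of the vinyl group, to the methylene end of a vinyl azomethine ylide, giving an N-methyl-1-aminodiene.

The reactant is a neutral ylide whose two formal charges stand on the neighbouring atoms N1 and C3. The product carries no formal charge: it is a diene with an amino group on C3. New on the product side is H6-C9, and H6-C6 is gone. The bonds of the chain running through C6, C8, C10, C3, N1 and C9 are redrawn as well: C6-C8 rises to a double bond, C8-C10 drops to a single bond, C10-C3 rises to a double bond, and N1-C9 drops to a single bond. In the product, C6 is a terminal methylene carbon on C8, and C9 is a second methyl group on N1.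

Everything here is at B3LYP-D3(BJ)/def2-SVP in the gas phase, the geometries and harmonic frequencies too; the class is one in which one molecule becomes another; a reaction energy here is the product side's energy less the reactant side's, taken between the reactant and the product, each at its lowest located minimum; each species counts as an ideal gas at 1 atm, 298.15 K; what is called the entropy term is minus the temperature times the change of entropy: plus where entropy is lost, minus where it is gained.

For this step the calculation gives a reaction energy of -19.1 kcal/mol in electronic energy and of -16.8 kcal/mol in free energy: its correction is +2.3 kcal/mol.

The entropy term alone comes to +1.7 kcal/mol: as many molecules leave as entered, and what changes is mostly vibration; the remaining +0.6 kcal/mol of the correction comes from zero-point energy and thermal enthalpy.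

Class aside, over 17,607 computed steps in which one molecule becomes another, none larger than 26 non-hydrogen atoms, the median of the corrections is +0.1 kcal/mol and four in five fall between -1.6 kcal/mol and +3.1 kcal/mol; without a class to go by, the rule by the count of molecules gives the estimate: the electronic reaction energy itself, with a margin of 3.0 kcal/mol.

Among 127 counted steps of this class the median correction is +1.4 kcal/mol; +0.3 kcal/mol to +2.5 kcal/mol holds four in five; the step told here stands inside that range.

The class's rule gives a further step's reaction energy in free energy as its electronic reaction energy plus 1.4 kcal/mol, and its margin is 1.1 kcal/mol (how far that range reaches from its median: at least four in five of the counted steps stay within that margin); neither margin says how accurate a reaction energy is at this level: each measures the spread of the correction; this class's margin exceeds half of its median correction (1.1 kcal/mol against 1.4 kcal/mol): four in five counted steps are corrected the same way, by anything from +0.3 kcal/mol to +2.5 kcal/mol, so the class's rule gives the sign rather than the amount.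

On this step the rule by the count of molecules adds nothing: -19.1 kcal/mol against -16.8 kcal/mol computed, 2.3 kcal/mol apart, inside the count's margin of 3.0 kcal/mol.

The class's rule, worked likewise: -19.1 kcal/mol plus 1.4 kcal/mol gives -17.7 kcal/mol, and that lies 0.9 kcal/mol from the computed -16.8 kcal/mol, inside the class's margin of 1.1 kcal/mol; the nearer estimate is the class's.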